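Student: If a step has one saddle point, what number do I quote as its barrier?

Tutor: Start with the bonds in `C[C:9]#[N+:1][CH-:2][C:10]1=[C:8]([CH3:6])CCCC1>>C/[CH:9]=[N:1]/[CH:2]=[C:10]1/CCCC[C:8]1=[CH2:6]`: H6-C6 breaks and H6-C9 forms. As drawn, from left to right, this step is a [1,6] shift of hydrogen from a methyl group, cis to the dipole on the far carbon of the vinyl group, to the nitrile carbon of a C-vinyl nitrile ylide, giving a 2-azatriene. Now read the chain off the drawing: C6 is the methyl carbon on C8 of the ring, C8 is joined to C10, C10 to C2, C2 to N1, and N1 to the nitrile carbon C9, which carries its own methyl group. H6 travels from one end of that chain to the other. In the same step C6-C8 rises to a double bond, C10-C2 rises to a double bond, C8-C10 drops to a single bond, and N1-C9 drops from a triple to a double bond. The reactant has a formal plus charge on N1 and a formal minus charge on C2; the product has neither. The ring of six carbons stays closed throughout.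

Two questions are open, then. How high does the saddle point lie above the reactant? And how much does that height depend on the way we compute the energy of the same structures?

A height needs a convention. Here, unless something else is named, an energy here is an electronic energy at ωB97M-V/def2-TZVP on geometries from B3LYP-D3(BJ)/def2-SVP in the gas phase and a barrier is counted from the reactant at its lowest located minimum. On that footing the step has a 16.9 kcal/mol barrier at ωB97M-V/def2-TZVP//B3LYP-D3(BJ)/def2-SVP in the gas phase, in electronic energy, above the reactant at its lowest located minimum.

Now keep the structures and exchange only the method for the energy. One set of structures, the saddle point and the minima on both sides as optimised at B3LYP-D3(BJ)/def2-SVP, gives a barrier in electronic energy above the reactant at its lowest located minimum in the gas phase of 14.3 kcal/mol at B3LYP-D3(BJ)/def2-SVP, 17.2 kcal/mol at M06-2X/6-311+G(d,p), 13.7 kcal/mol at PBE0-D3(BJ)/def2-TZVP, 15.5 kcal/mol at ωB97X-D/6-311+G(d,p) and 16.9 kcal/mol at ωB97M-V/def2-TZVP. Each value can be read against the level that produced the geometries, so take three of them in turn. To begin with, going from B3LYP-D3(BJ)/def2-SVP to M06-2X/6-311+G(d,p)//B3LYP-D3(BJ)/def2-SVP, in electronic energy in the gas phase, raises the barrier, counted from the reactant at its lowest located minimum, by 2.9 kcal/mol. Next, going from B3LYP-D3(BJ)/def2-SVP to PBE0-D3(BJ)/def2-TZVP//B3LYP-D3(BJ)/def2-SVP, in electronic energy in the gas phase, moves the barrier, counted from the reactant at its lowest located minimum, by 0.6 kcal/mol: the two values count as about the same. Then, going from B3LYP-D3(BJ)/def2-SVP to ωB97X-D/6-311+G(d,p)//B3LYP-D3(BJ)/def2-SVP, in electronic energy in the gas phase, raises the barrier, counted from the reactant at its lowest located minimum, by 1.2 kcal/mol.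

One thing remains: the surroundings. What does a continuum around the molecule do to the height? For the first of four continuum models, the barrier, counted from the reactant at its lowest located minimum, rises by 1.1 kcal/mol on the way from the gas phase into a conductor-like polarizable continuum model of acetonitrile, at B3LYP-D3(BJ)/def2-SVP, in electronic energy. In the second case, the barrier, counted from the reactant at its lowest located minimum, rises by 1.8 kcal/mol on the way from the gas phase into the SMD (solvation model based on density) continuum model of acetonitrile, at B3LYP-D3(BJ)/def2-SVP, in electronic energy. In the third case, the barrier, counted from the reactant at its lowest located minimum, moves by 0.6 kcal/mol on the way from the gas phase into a conductor-like polarizable continuum model of toluene, at B3LYP-D3(BJ)/def2-SVP, in electronic energy: the two values count as about the same. In the fourth case, the barrier, counted from the reactant at its lowest located minimum, rises by 1.2 kcal/mol on the way from the gas phase into the SMD (solvation model based on density) continuum model of toluene, at B3LYP-D3(BJ)/def2-SVP, in electronic energy.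

Where does the step lead? The path ends with a -13.6 kcal/mol reaction energy at B3LYP-D3(BJ)/def2-SVP in the gas phase, in electronic energy, between the minima at the two ends of the path. The step has a -19.5 kcal/mol reaction energy at ωB97M-V/def2-TZVP//B3LYP-D3(BJ)/def2-SVP in the gas phase, in electronic energy, between the minima at the two ends of the path.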